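Let us start with what is drawn. The reactant is `CC#CC(N)=O`, with labels `C[C:5]#[C:7][C:1](=O)[NH2:9]`. C5 carries a methyl group and is triply bonded to C7. C7 is joined to the carbonyl carbon C1, and C1 bears the oxygen and the amino nitrogen N9. The product is `C[C:5]([NH2:9])=[C:7]=[C:1]=O`: the amino group now stands on C5 beside the methyl group, and C5, C7, C1 and the oxygen make one chain of cumulated double bonds.

Which bonds must change? C5-N9 forms and C1-N9 breaks. As drawn, C5-C7 drops to a double bond and C7-C1 rises to a double bond. The nitrogen moves from one end of the three-carbon unit to the other, so at the transition state the reacting atoms C1, C7, C5 and N9 close a ring of four atoms.

Before we look at any number, we note what a forecaster who saw only these structures made of them. The forecaster reasoned that the lone pair on nitrogen would swing toward the alkyne carbon conjugated to the carbonyl group, in the manner of a conjugate addition. It thought that the new bond to nitrogen would largely be in place before the old one let go. The forecaster pictured an attack phase and then an expulsion phase across a single saddle point. The forecaster judged the cumulated product to be costlier than the amide, so the transition state should lie late, toward the product side. For the barrier it reasoned that the tight four-membered arrangement and the sacrificed amide conjugation would both have to be paid for, and its estimate should reflect those costs.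

Now we walk the path. Two conventions go on the board. For the energies, what follows is electronic energy at B3LYP-D3(BJ)/def2-SVP in the gas phase wherever nothing else is named, with each barrier counted from the minimum at the reactant end of the path. For the bonds, the bond orders are of Wiberg's kind, in the IAO basis.

We begin at the reactant end of the bond-changing stretch and look at where N9 stands relative to its two carbon partners: at 1% of the stretch of the path in which the bonds change the electronic energy at B3LYP-D3(BJ)/def2-SVP in the gas phase is 25.6 kcal/mol above the minimum at the reactant end of the path, with C5-N9 at 2.82 Å (bond order 0.04), C1-N9 at 1.42 Å (1.08).

Where along this stretch is the top? In the calculation, the transition state lies at 42% of the stretch of the path in which the bonds change. The two bonds to nitrogen are what we watch there: at 42% of the stretch of the path in which the bonds change the electronic energy at B3LYP-D3(BJ)/def2-SVP in the gas phase is 64.7 kcal/mol above the minimum at the reactant end of the path, with C5-N9 at 1.85 Å (bond order 0.53), C1-N9 at 1.58 Å (0.79). On the placement of the saddle point, the blind forecast that the transition state would be late does not hold: judged by how far the bond changes have come, the transition state is early.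

How high is that, stated as a barrier? The path's own level has a barrier in electronic energy above the minimum at the reactant end of the path at B3LYP-D3(BJ)/def2-SVP in the gas phase that comes to 64.7 kcal/mol. A single-point check on the same geometries returns a barrier in electronic energy above the minimum at the reactant end of the path at ωB97M-V/def2-TZVP//B3LYP-D3(BJ)/def2-SVP in the gas phase that comes to 63.1 kcal/mol. Set against the first of these values, the blind forecast of 55.0 kcal/mol for the barrier in electronic energy above the minimum at the reactant end of the path at B3LYP-D3(BJ)/def2-SVP in the gas phase came out 9.7 kcal/mol too low.

Next we ask when each of the two bonds to nitrogen passes its midpoint. By the computed bond orders, C5-N9 reaches half of its change at 45% of the stretch of the path in which the bonds change, and C1-N9 reaches half of its change at 50% of that stretch. Turning to the sequence: the blind forecast that C5-N9 would change before C1-N9 along the path has the numbers leaning in its favour: they put C5-N9 ahead, though not by enough on every measure for a firm call. The forecast that the path would run in two stages holds: the path runs in two stages through a single transition state, with no minimum between them.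

What remains is the product end, where we look once more at N9 and its two carbons: at 100% of the stretch of the path in which the bonds change the electronic energy at B3LYP-D3(BJ)/def2-SVP in the gas phase is 16.8 kcal/mol above the minimum at the reactant end of the path, with C5-N9 at 1.41 Å (bond order 1.14), C1-N9 at 2.71 Å (0.04).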